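In the reaction `COc1ccccc1[C-:3]([CH:2]=[CH2:9])[N+:1](C)=[CH2:6]>>COc1ccccc1[C:3]1=[CH:2][CH2:9][CH2:6][N:1]1C`, C3 of the reactant carries three groups: an aryl ring with a methoxy group ortho to the point of attachment, the vinyl group through its inner carbon C2, and the nitrogen N1. The step drawn here, read from left to right, is a 1,5-electrocyclisation of a C-vinyl azomethine ylide. The reactant is an open-chain species with two formal charges, negative on C3 and positive on N1. N1 bears a methyl group and is doubly bonded to the methylene carbon C6, and C2, which carries one hydrogen, is doubly bonded to the methylene carbon C9. The chain C6, N1, C3, C2, C9 thus runs through five atoms with a methylene carbon at each end. The product is a neutral five-membered ring with nitrogen as its one heteroatom. C6-C9 is the new bond on the product side, and it closes the ring. No pair of atoms bonded in the reactant is separated in the product. C2-C9 drops to a single bond. N1-C6 drops to a single bond. C3-C2 rises to a double bond, which makes C3 an alkene carbon bonded to N1 and to the aryl ring.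

Electronic energies in the gas phase are used throughout; by reaction energy is meant the difference between the reactant and the product, each at its lowest located minimum; both levels are run on one set of geometries, from B3LYP-D3(BJ)/def2-SVP. The reaction energy of this step is -36.6 kcal/mol at B3LYP-D3(BJ)/def2-SVP, -44.4 kcal/mol at ωB97M-V/def2-TZVP; that is a shift of -7.8 kcal/mol. For this class (124 counted steps), the same change of level shifts the reaction energy by -6.4 kcal/mol in the median, by -8.1 kcal/mol to -3.9 kcal/mol in eight of ten; this step is among those counted and lies inside that span. As to a further step of the class, the class's rule gives its reaction energy at ωB97M-V/def2-TZVP as the one at B3LYP-D3(BJ)/def2-SVP less 6.4 kcal/mol, with a margin of 2.5 kcal/mol, as far as that span reaches from the median; it is the shift's spread that the margin measures: how near either level comes to the true value is another matter. Worked on this step, -36.6 kcal/mol less 6.4 kcal/mol makes -43.0 kcal/mol; the value computed at ωB97M-V/def2-TZVP is -44.4 kcal/mol; the difference, 1.4 kcal/mol, is inside the margin.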